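`C/[N+:2]([O-:6])=[CH:4]/C1CC1.COC(=O)C[C:3]#[CH:5]`

Note to self, for when I come back to this one. N2 carries a methyl group and O6, with a formal plus on N2 and a formal minus on O6, and N2 is double-bonded to C4. C4 holds one hydrogen and a cyclopropyl ring. On the other partner, C5 is the terminal alkyne carbon with its hydrogen, and C3 carries a methylene that leads on to a methyl ester. Written out, the step is `C/[N+:2]([O-:6])=[CH:4]/C1CC1.COC(=O)C[C:3]#[CH:5]>>COC(=O)C[C:3]1=[CH:5][C@@H:4](C2CC2)[N:2](C)[O:6]1`. The step drawn here, read from left to right, is a 1,3-dipolar cycloaddition of a nitrone to an alkyne.

Reading across the arrow: C4-C5 forms and O6-C3 forms, and these two new bonds close a five-membered ring of O6, C3, C5, C4 and N2. C4-N2 drops to a single bond. C5-C3 is drawn triple on the left and double on the right. C3 keeps its methylene and ester, C4 keeps the cyclopropyl ring, and N2 keeps its methyl group.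

The saddle point and the minima on both sides were optimised at B3LYP-D3(BJ)/def2-SVP, and every other level here is a single point on those structures. At the saddle point the reacting atoms form a ring of five atoms. How high is the barrier? How far does that number differ from level to level? And what does the reaction energy come to at each level?

For the energies, the setting, unless another is named: electronic energy, B3LYP-D3(BJ)/def2-SVP, the gas phase, with a barrier measured from the separated molecules. The calculation puts the step at a barrier that comes to 4.9 kcal/mol above the separated molecules, in electronic energy at B3LYP-D3(BJ)/def2-SVP in the gas phase. The first single point gives a barrier that comes to 12.9 kcal/mol above the separated molecules, in electronic energy at B3LYP/6-31G(d)//B3LYP-D3(BJ)/def2-SVP in the gas phase. The second single point gives a barrier that comes to 9.1 kcal/mol above the separated molecules, in electronic energy at PBE0-D3(BJ)/def2-TZVP//B3LYP-D3(BJ)/def2-SVP in the gas phase.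

Now the other end of the path, the product `COC(=O)CC1=C[C@@H](C2CC2)N(C)O1` against the two reactants. The geometry's own level has a reaction energy that comes to -50.9 kcal/mol between the separate, relaxed molecules of the two sides, in electronic energy at B3LYP-D3(BJ)/def2-SVP in the gas phase. The first single point has a reaction energy that comes to -45.5 kcal/mol between the separate, relaxed molecules of the two sides, in electronic energy at B3LYP/6-31G(d)//B3LYP-D3(BJ)/def2-SVP in the gas phase. The second has a reaction energy that comes to -52.2 kcal/mol between the separate, relaxed molecules of the two sides, in electronic energy at PBE0-D3(BJ)/def2-TZVP//B3LYP-D3(BJ)/def2-SVP in the gas phase.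

Back to the barrier, to see how each single point stands against the geometry's own level, in the same order. From B3LYP-D3(BJ)/def2-SVP to B3LYP/6-31G(d)//B3LYP-D3(BJ)/def2-SVP the barrier, counted from the separated molecules, rises by 8.0 kcal/mol; both barriers are in electronic energy in the gas phase. For the second single point, from B3LYP-D3(BJ)/def2-SVP to PBE0-D3(BJ)/def2-TZVP//B3LYP-D3(BJ)/def2-SVP the barrier, counted from the separated molecules, rises by 4.2 kcal/mol; both barriers are in electronic energy in the gas phase.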